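Student: What happens, bond by bond, in this reaction: `C[N-:9][N+:6]#[C:7]c1c(F)c(F)c(F)c(F)c1F.C1C[C:8](=[O:5])C1>>C[N:9]1[N:6]=[C:7](c2c(F)c(F)c(F)c(F)c2F)[O:5][C:8]12CCC2`?

Tutor: Begin with the groups on the reacting atoms. C7 carries a benzene ring with five fluorine atoms. N9 carries a methyl group and the formal negative charge, and N6, bonded to both C7 and N9, carries the formal positive charge. C8 is the carbonyl carbon of a ring of four carbons, and O5 is its doubly bonded oxygen. Partner A is `C[N-:9][N+:6]#[C:7]c1c(F)c(F)c(F)c(F)c1F`, which bears N6, C7 and N9, and partner B is `[O:5]=[C:8]1CCC1`, which bears O5 and C8.

Now compare the two sides. Two bonds have to form: C7-O5 and N9-C8. O5-C8 drops to a single bond, and C7-N6, drawn triple on the left, is drawn double on the right. The product holds a new ring of five atoms, and the ring of four carbons stays intact.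

The step drawn here, read from left to right, is a 1,3-dipolar cycloaddition of a nitrile imine to a carbonyl group.

Is there an intermediate on the way? The path has a single stage.

That leaves the saddle point itself. How long are the two new bonds there? The optimised transition state has 2.06 Å for C7-O5 and 2.14 Å for N9-C8 at the transition state. In the finished ring, the calculation has C7-O5 at 1.37 Å at the product end of the path and N9-C8 at 1.46 Å.

By bond order is meant the Wiberg bond order in the IAO basis, by charge the IAO charge, at B3LYP-D3(BJ)/def2-SVP. How far has each new bond come at the saddle point? The structure shows a bond order of 0.25 for C7-O5 at the transition state and a bond order of 0.32 for N9-C8. C7-O5 stands at 24% of its change in bond order, and N9-C8 stands at 33% of its change in bond order. What of the bonds already present? The same structure has a bond order of 2.07 for C7-N6, a bond order of 1.57 for O5-C8 and a bond order of 1.37 for N9-N6. Where, then, does this point lie on the path? The two forming bonds have made 29% of their change in bond order on average, and this is an early transition state.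

Which partner gives electrons? In the calculation, partner A has given up 0.13 e of charge at the transition state, and partner B has taken up 0.13 e of charge at the transition state. On the orbital side, the gap from the HOMO of partner B to the LUMO of partner A at B3LYP-D3(BJ)/def2-SVP, 4.7 eV, is smaller than the gap from the HOMO of partner A to the LUMO of partner B at B3LYP-D3(BJ)/def2-SVP, 5.7 eV.

Now for the energies. Energies are given in electronic energy at ωB97X-D/def2-TZVP//B3LYP-D3(BJ)/def2-SVP in the gas phase and a barrier is counted from the complex of the two partners, unless something else is named. How high is the step? The calculation arrives at a barrier of 16.4 kcal/mol above the complex of the two partners, in electronic energy at ωB97X-D/def2-TZVP//B3LYP-D3(BJ)/def2-SVP in the gas phase.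

What does it cost to bend each partner into shape? The electronic distortion energy of partner A at B3LYP-D3(BJ)/def2-SVP in the gas phase, 18.2 kcal/mol, is larger than that of partner B, 7.9 kcal/mol. Set against that cost stands an electronic interaction energy of -21.1 kcal/mol between the two distorted partners at the transition state at B3LYP-D3(BJ)/def2-SVP in the gas phase.

Where does the step end? The closed ring comes with a reaction energy that comes to -43.6 kcal/mol between the minima at the two ends of the path, in electronic energy at ωB97X-D/def2-TZVP//B3LYP-D3(BJ)/def2-SVP in the gas phase.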